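`CC(C)/[CH:7]=[S+:1]/[O-:8].C[CH:3]=[CH2:5]>>CC(C)[C@H:7]1[S:1][O:8][CH2:5][C@@H:3]1C`

`CC(C)/[CH:7]=[S+:1]/[O-:8].NC(=O)[CH:3]=[CH2:5]>>CC(C)[C@H:7]1[S:1][O:8][CH2:5][C@@H:3]1C(N)=O`

Taken from left to right as drawn, the one reaction is a 1,3-dipolar cycloaddition of a sulfine (a thiocarbonyl oxide) to an alkene and so is the other.

The left-hand sides of the methyl member and the carbamoyl member hold one and the same sulfine, with S1 between C7 and O8, a formal positive charge on S1, a formal negative charge on O8, and an isopropyl group on C7. The second molecule on each left-hand side is an alkene with its double bond between C3 and C5, and C5 is a methylene end. On the right-hand side of each reaction stands one neutral molecule, a five-membered ring of the atoms C7, S1, O8, C5 and C3. The new bonds are C7-C3 and O8-C5, and they close that ring. C7-S1 drops to a single bond, C3-C5 drops to a single bond, and the formal charges on S1 and O8 are gone. The one group that is changed is the substituent on C3: the methyl group in the methyl member, the carbamoyl group in the carbamoyl member. On the left-hand side that group stands on C3, an alkene carbon and an atom whose bonds change. On the right-hand side it stands on the same atom, now a ring carbon bonded to C7 and C5.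

The four reaction energies are electronic energies, computed for the gas phase; for both members the reaction energy is taken between the separate, relaxed molecules of the two sides, right-hand side less left-hand side; the structures of reactants and products were optimised once, at B3LYP-D3(BJ)/def2-SVP, and both levels use them; two reaction energies within 1.0 kcal/mol of each other are too close to call; otherwise the more negative one is named as the lower.

Taken at B3LYP-D3(BJ)/def2-SVP, the reaction energy is -43.9 kcal/mol in the methyl member's case and -46.4 kcal/mol in the carbamoyl member's, so that the carbamoyl member lies 2.5 kcal/mol lower.

At B3LYP-D3(BJ)/def2-TZVP the reaction energy of the methyl member is -26.0 kcal/mol and that of the carbamoyl member -27.3 kcal/mol; the difference comes to 1.3 kcal/mol, and the lower value belongs to the carbamoyl member.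

Run the carbamoyl member's reaction forwards and the methyl member's backwards, on paper: the energy of that exchange is the carbamoyl member's reaction energy less the methyl member's.

As the level changes, the methyl member's reaction energy shifts by +17.9 kcal/mol, the carbamoyl member's by +19.1 kcal/mol; the difference was -2.5 kcal/mol and becomes -1.3 kcal/mol: a change of 1.2 kcal/mol.

From 376 reactions of this class 480 pairs were formed and counted: this change of level shifts a reaction energy by 18.3 kcal/mol and the difference within a pair by 0.6 kcal/mol, median sizes; in eight pairs out of ten the difference changes by at most 1.5 kcal/mol; for the 374 pairs that can be ranked at B3LYP-D3(BJ)/def2-SVP, the ranking at B3LYP-D3(BJ)/def2-TZVP is the same in 329, reversed in 2 and too close to call in 43; that count includes this pair.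

Given a further pair from this class, the difference at B3LYP-D3(BJ)/def2-SVP serves as the estimate at B3LYP-D3(BJ)/def2-TZVP, to within 1.5 kcal/mol eight times out of ten; the ranking is kept in 329 of 374 ranked pairs; the 0.6 kcal/mol of a difference compares with 18.3 kcal/mol for a reaction energy on its own: at least double; the accuracy of either level is not what these counts test.

This pair: a change of 1.2 kcal/mol in the difference, within the 1.5 kcal/mol that covers eight pairs in ten; and the carbamoyl member keeps the lower reaction energy from B3LYP-D3(BJ)/def2-SVP to B3LYP-D3(BJ)/def2-TZVP.

How often such an estimate holds was counted on some computed cases of the class; for further cases it may hold less often.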